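On seeing these structures, the forecaster thought at once of bending: the azide would have to bend, and the alkyne would have to leave its straight line, before the orbitals could overlap. Here is the drawing it saw: `N#CC[N:3]=[N+:2]=[N-:5].c1ccc(C[C:4]#[CH:9])nc1>>N#CC[n:3]1[n:2][n:5][cH:9][c:4]1Cc1ccccn1`. The step drawn here, read from left to right, is a 1,3-dipolar cycloaddition of an azide to an alkyne. Partner A is `N#CC[N:3]=[N+:2]=[N-:5]`, which bears N2, N3 and N5, and partner B is `[CH:9]#[C:4]Cc1ccccn1`, which bears C4 and C9. Read the labels with me. N3 carries the cyanomethyl group, C4 carries the pyridylmethyl group, and C9 is the terminal alkyne carbon with its hydrogen. Two bonds form, N3-C4 and N5-C9. The product holds a five-membered ring of three nitrogens and two carbons.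

Now put yourself in the forecaster's place, with nothing but this drawing. What would you conclude about the height of the barrier? The forecaster reasoned that all this bending would make the step demanding. It also argued that the cyanomethyl group should make the azide slightly more electrophilic, and that this should ease the barrier a little. And the two new bonds? The forecaster expected N3-C4, the bond between the two substituted ends, to be the longer one at the saddle point. It expected N5-C9, to the terminal carbon, to be the shorter one. What about the look of the transition state? The forecaster reasoned that the ring would be only partly formed there, and that the whole step would release a great deal of energy. It concluded that the transition state would be early.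

Now open the calculation, and start with the geometry. Take N3-C4 at the saddle point. The optimised structure has N3-C4 measuring 2.25 Å at the transition state. The forecast of 2.30 Å for N3-C4 turned out 0.05 Å too long, which counts as a hit. Turn to the other new bond. The same structure has N5-C9 measuring 2.12 Å. The forecast of 2.15 Å for N5-C9 turned out 0.03 Å too long, which counts as a hit. Side by side, N3-C4 at the transition state, 2.25 Å, is longer than N5-C9, 2.12 Å. Where do these two bonds end up? The path closes with N3-C4 measuring 1.37 Å at the product end of the path and N5-C9 measuring 1.36 Å.

Lengths alone give you only part of the story, so bring in the bond orders. By bond order is meant the Wiberg bond order in the IAO basis, by charge the IAO charge, at B3LYP-D3(BJ)/def2-SVP. The calculation has N3-C4 with a bond order of 0.24 at the transition state and N5-C9 with a bond order of 0.33. Inside the two partners you find N2-N5 with a bond order of 2.11 and C4-C9 with a bond order of 2.53. How far have the new bonds come? N3-C4 has made 19% of its change in bond order, and N5-C9 has made 24% of its change in bond order. The two forming bonds have made 22% of their change in bond order on average. So where on the path does the saddle point sit? The blind forecast that the transition state would be early holds: the saddle point is early.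

What has moved between the two molecules by then? Partner A has taken up 0.07 e of charge at the transition state, and partner B has given up 0.07 e of charge at the transition state.

Last come the energies, and you need to know what they mean before you read them. Energies are given in electronic energy at ωB97M-V/def2-TZVP//B3LYP-D3(BJ)/def2-SVP in the gas phase and a barrier is counted from the complex of the two partners, unless something else is named. What does it cost to bend each partner into its shape at the saddle point? The electronic distortion energy of partner B at B3LYP-D3(BJ)/def2-SVP in the gas phase, 8.5 kcal/mol, is smaller than that of partner A, 18.9 kcal/mol. Against those two costs stands an electronic interaction energy of -19.1 kcal/mol between the two distorted partners at the transition state at B3LYP-D3(BJ)/def2-SVP in the gas phase. The 18.9 kcal/mol of electronic energy to distort partner A, the 8.5 kcal/mol of electronic energy to distort partner B and the electronic interaction energy of -19.1 kcal/mol between them add up to the barrier of 8.3 kcal/mol in electronic energy above the separated molecules at B3LYP-D3(BJ)/def2-SVP in the gas phase. And what does the step deliver overall? The calculation has a reaction energy of -69.8 kcal/mol at ωB97M-V/def2-TZVP//B3LYP-D3(BJ)/def2-SVP in the gas phase, in electronic energy, between the minima at the two ends of the path. The path has a single stage. So how high is the climb? The calculation arrives at a 22.2 kcal/mol barrier at ωB97M-V/def2-TZVP//B3LYP-D3(BJ)/def2-SVP in the gas phase, in electronic energy, above the complex of the two partners. The blind forecast of 24.5 kcal/mol for the barrier in electronic energy above the complex of the two partners at ωB97M-V/def2-TZVP//B3LYP-D3(BJ)/def2-SVP in the gas phase turned out 2.3 kcal/mol too high.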